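Reading `[N-:2]=[N+:3]=[O:7].CC(=O)OCC[C:4]#[CH:6]>>CC(=O)OCC[c:4]1[o:7][n:3][n:2][cH:6]1`, the bonds to make are O7-C4 and N2-C6. The step drawn here, read from left to right, is a 1,3-dipolar cycloaddition of nitrous oxide to an alkyne. The left side holds two molecules. The first is nitrous oxide, `[N-:2]=[N+:3]=[O:7]`, a chain of three atoms with N3 in the middle. The end nitrogen N2 carries the formal negative charge, the middle nitrogen N3 carries the formal positive charge, and the oxygen O7 at the other end is uncharged. Its partner, `[CH:6]#[C:4]CCOC(C)=O`, is a terminal alkyne and an acetate ester. Its triple bond runs between C4 and C6. C6 carries a hydrogen, and C4 carries a chain of two carbons whose other end is tied to the ester oxygen. The right side holds one neutral molecule, `CC(=O)OCC[c:4]1[cH:6][n:2][n:3][o:7]1`, with a five-membered ring that runs O7, N3, N2, C6, C4 and back to O7. The new bond O7-C4 puts the oxygen on the carbon that bears the chain, and the new bond N2-C6 puts the end nitrogen on the carbon that bears the hydrogen. No atom is lost from either partner, and no pair of bonded atoms is parted: C4-C6 starts as the triple bond of the alkyne and ends as a ring bond. Reaction energies are differences between the separate, relaxed molecules of the two sides; electronic energies in the gas phase are used throughout; the geometries come from B3LYP-D3(BJ)/def2-SVP and stay the same at both levels. The reaction energy of this step is -43.1 kcal/mol at M06-2X/def2-TZVP, -46.5 kcal/mol at ωB97M-V/def2-TZVP, a shift of -3.4 kcal/mol. Among the 119 steps counted for this class, the median shift is -3.3 kcal/mol and eight of ten fall between -3.9 kcal/mol and -3.0 kcal/mol; among those counted, this step lies inside that span. As to a further step of the class, the reaction energy at ωB97M-V/def2-TZVP is estimated as the one at M06-2X/def2-TZVP less 3.3 kcal/mol, usually to within 0.6 kcal/mol, that span's farthest reach from its median; that margin is on the change of level alone. Worked on this step, -43.1 kcal/mol less 3.3 kcal/mol makes -46.4 kcal/mol; at ωB97M-V/def2-TZVP the calculation gives -46.5 kcal/mol, a gap of 0.1 kcal/mol, inside the margin; taken over unchanged, the value at M06-2X/def2-TZVP would lie 3.4 kcal/mol from the one at ωB97M-V/def2-TZVP.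

How often such an estimate holds was counted on some computed cases of the class; for further cases it may hold less often.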